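Which atoms change in this step, and what does its barrier come to?

The drawing is the place to begin, with the groups on the reacting atoms in view: `CCC[CH2:3][OH:4].C[C:1](CF)=[O:6]>>CCC[CH:3]=[O:4].C[C@@H:1](CF)[OH:6]`. The step drawn here, read from left to right, is an uncatalysed transfer of two hydrogens from an alcohol to a carbonyl group.

The alcohol is butanol. Its C3 carries a propyl chain, H3, one further hydrogen and O4, and O4 carries H4. The carbonyl partner is fluoroacetone. Its C1 carries a methyl group and a fluoromethyl group and is double-bonded to O6, and no hydrogen stands on C1 as drawn. H3 passes from C3 to C1: H3-C3 breaks and H3-C1 forms. H4 passes from O4 to O6: O4-H4 breaks and H4-O6 forms. C3-O4 rises to a double bond, and C1-O6 drops to a single bond. One product is butanal, whose aldehyde carbon C3 bears the propyl chain and one hydrogen. The other is fluoropropanol, in which C1 bears the methyl group, the fluoromethyl group, the former H3 and a hydroxyl group made of O6 and the former H4. Those four different groups make C1 a stereocentre, and the product is drawn as one stereoisomer.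

Every structure stays as optimised in the gas phase; a solvent model changes the energy alone; every barrier is taken from the separated molecules; the barriers told here are electronic energies, all at B3LYP-D3(BJ)/def2-SVP. In a conductor-like polarizable continuum model of acetonitrile this step's barrier is 21.8 kcal/mol; in the SMD (solvation model based on density) continuum model of acetonitrile it is 21.2 kcal/mol; that makes a shift of -0.6 kcal/mol. Among the steps counted for the class, 249 in all, a median shift of -0.8 kcal/mol is found, and a span of -1.0 kcal/mol to -0.5 kcal/mol for eight of ten; this step, itself counted, lies within that span. As for a further step of this class, the barrier in the conductor-like model of acetonitrile less 0.8 kcal/mol serves as the estimate of the one in the SMD model of acetonitrile, in most cases within 0.3 kcal/mol, the span's greatest distance from the median; the margin speaks of the shift alone and leaves open whether either model is right. With this step's own numbers the rule reads 21.8 kcal/mol less 0.8 kcal/mol, or 21.0 kcal/mol; the barrier computed in the SMD model of acetonitrile is 21.2 kcal/mol, a distance of 0.2 kcal/mol, inside the margin; with nothing taken off the gap would be 0.6 kcal/mol.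

How often such an estimate holds was counted on some computed cases of the class; for further cases it may hold less often.

On the same geometries the more reliable ωB97M-V/def2-TZVP puts this step's gas-phase barrier 8.5 kcal/mol higher than B3LYP-D3(BJ)/def2-SVP does.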